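`C[C:9]1(C)NC(O)[CH:6]1[OH:1]`

Here is the step, and with it the bonds that have to be made and broken between C9, C6, O1 and H1: `C[C:9]1(C)NC(O)[CH:6]1[OH:1]>>C[CH:9](C)NC(O)[CH:6]=[O:1]`. Steps of two public data sets, computed anew, with the same pattern of forming, breaking and order-changing bonds between the same elements make up its class.

What are you looking at on the left? The reactant is a saturated four-membered ring of three carbons and one nitrogen, and the nitrogen carries a hydrogen. Go round the ring from the nitrogen. On one side stands C9, a quaternary carbon with two methyl groups. On the other side stands a ring carbon with a hydroxyl group and a hydrogen. Between that carbon and C9 lies C6, which bears a hydrogen and a second hydroxyl group, O1 with H1 on it. You therefore have two hydroxyl groups on neighbouring ring carbons, and C9 joined directly to the carbon that carries O1.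

Which bonds change? C9-C6 breaks, and that bond belongs to the ring, so the ring opens. O1-H1 breaks as well. Where does H1 go? It stays in the molecule: C9-H1 forms, and that is the one new bond. C6-O1 rises to a double bond. The nitrogen, the two methyl groups and the other hydroxyl group take no part in these changes. How many atoms are involved, then? Four, and at the saddle point these reacting atoms form a ring of four atoms. What is new in the product? You now have an open chain, with an isopropyl group on the nitrogen and an aldehyde group at C6.

Gas phase, electronic energies, barriers from the minimum at the reactant end of the path; the geometries come from B3LYP-D3(BJ)/def2-SVP. Between B3LYP/def2-SVP and B3LYP-D3(BJ)/def2-SVP this step's barrier moves by -0.2 kcal/mol: from 76.4 kcal/mol to 76.2 kcal/mol. Over 194 steps of the class, computed alike, that change has a median of 0.0 kcal/mol; its middle eight tenths run from -0.4 kcal/mol to +0.4 kcal/mol: this step lies inside that span. Between B3LYP/def2-SVP and B3LYP-D3(BJ)/def2-SVP the class's median move is small, 0.0 kcal/mol: on a next step of this class computed alike it is the allowance that counts: 0.4 kcal/mol around the barrier at B3LYP/def2-SVP with the median added, as in eight of ten or more of these steps. For this step the sum is 76.4 kcal/mol and the barrier at B3LYP-D3(BJ)/def2-SVP 76.2 kcal/mol: 0.2 kcal/mol apart, within the allowance; without the median added the miss is 0.2 kcal/mol; this step is itself among the 194 steps counted.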